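What could the forecaster see, and what not? It had the drawn structures, the list of bonds that change, the method and the medium. It had no length, no bond order, no charge and no energy. Everything else had to be reasoned out.

What do the structures themselves say? The reactant `[H]/N=[C:2]1/C[CH2:6][CH2:3][O:7]1` is a five-membered ring. In it C2 carries the imine nitrogen and is bonded to O7, and O7 is bonded to C3, which is bonded to C6. An unlabelled methylene joins C6 to C2. The products are `[O:7]=[CH2:3]` and `N=[C:2]1C[CH2:6]1`. Between the two pictures C2-O7 breaks and C6-C3 breaks. The bond C2-C6 forms and closes a three-membered ring. The bond C3-O7 rises to a double bond. The four reacting atoms C2, C6, C3 and O7 form a ring of four at the transition state.

How did the forecaster get from there to a barrier? The forecaster reasoned that the imine nitrogen might help C6 to attach at C2. It thought that the departing oxygen had nothing to stabilise it, and it thought the same of the plain methylene C6. The forecaster argued that two sigma bonds would have to stretch at once while only one sigma bond and one pi bond would form. It expected the closing of a small ring to make the product side costly. The forecaster concluded that the barrier should be high.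

And the look of the transition state? The forecaster inferred that a costly product side would put the transition state late, with both breaking bonds already long. It expected C2-O7 to be stretched, and it expected C6-C3 to be the longer of the two.

What has to be known before any number is trusted? Whose the numbers are, and of what kind.

The saddle point and the energies at B97-D3/def2-mSVP are those of the data set of Grambow, Pattanaik and Green: electronic energies with zero-point energy in the gas phase, each side as the set optimised it, the molecules of a side together as one complex. The set checked that the motion of the imaginary mode fits the bonds that change and reports no path followed down from the saddle point. Bond orders (Wiberg, IAO basis) and IAO charges are ours, at B3LYP-D3(BJ)/def2-SVP on the set's geometries, as is any energy named at that level.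

How long are the breaking bonds before anything has changed? The calculation gives C6-C3 at 1.54 Å in the reactant and C2-O7 at 1.38 Å. What does the saddle point show for the same atoms? The calculation finds C2-C6 at 1.95 Å and C6-C3 at 2.21 Å and C2-O7 at 2.20 Å at the transition state. And the new bond on the product side? The calculation gives C2-C6 at 1.48 Å in the products' complex.

Lengths of unlike bonds are hard to set side by side. Which measure puts them on one scale? The bond orders do: the calculation gives C2-C6 with a bond order of 0.41 at the transition state, C6-C3 with a bond order of 0.35 and C2-O7 with a bond order of 0.17. The carbonyl in the making shows up as C3-O7 with a bond order of 1.54. On how far each has come: C2-C6 has made 41% of its change in bond order, and C6-C3 has made 65% of its change in bond order. For the carbon-oxygen bond, C2-O7 has made 83% of its change in bond order. On the forming bond against each breaking one: at the transition state, C6-C3 is further along than C2-C6, and C2-O7 is further along than C2-C6 at the transition state. As one figure for the three, on average the three forming and breaking bonds stand at 63% of their change in bond order at the transition state, and the calculation puts beside it a synchronicity of 0.82 at the transition state.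

Where does the charge sit? On the oxygen the calculation gives a charge of -0.36 e on O7 in the reactant and a charge of -0.50 e on O7 at the transition state. On the migrating carbon it gives a charge of -0.25 e on C6 in the reactant and a charge of -0.41 e on C6 at the transition state.

How high is the saddle point? The calculation gives a 92.4 kcal/mol barrier above the reactant. What does the step cost between its two sides? The calculation gives a 50.0 kcal/mol reaction energy. And the way back? There the calculation gives a reverse barrier of 42.4 kcal/mol above the products' complex.

Now the verdicts, item by item. On the height: the blind forecast of 68.0 kcal/mol for the barrier was 24.4 kcal/mol too low. On the carbon-carbon bond that breaks: the blind forecast of 2.20 Å for C6-C3 at the transition state was 0.01 Å too short, which counts as a hit. On the carbon-oxygen bond that breaks: the forecast of 2.00 Å for C2-O7 was 0.20 Å too short. On the position: the blind forecast that the transition state would be late holds: this is a late transition state.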